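The step, with its labels, is `C[C:10]#[N+:6][CH-:2]/[C:5](C)=[C:4](/c1ccccc1)[CH3:1]>>C/[CH:10]=[N:6]/[CH:2]=[C:5](/C)[C:4](c1ccccc1)=[CH2:1]`. As drawn, from left to right, this step is a [1,6] shift of hydrogen from a methyl group, cis to the dipole on the far carbon of the vinyl group, to the nitrile carbon of a C-vinyl nitrile ylide, giving a 2-azatriene.

In the reactant, C10 carries a methyl group and is triple-bonded to N6, which bears the formal positive charge. N6 is singly bonded to C2, a carbon with one hydrogen and the formal negative charge. C2 is attached to C5, which holds a methyl group and is double-bonded to C4. C4 carries a phenyl group and the methyl carbon C1, and H1 is one of the three hydrogens on C1. In the product no atom bears a formal charge. H1 passes from C1 to C10: H1-C1 breaks and H1-C10 forms. C10 is then a carbon with one hydrogen and a methyl group, double-bonded to N6. C1-C4 rises to a double bond, with C1 as a methylene end. C4-C5 drops to a single bond. C5-C2 rises to a double bond.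

Nothing was optimised in a solvent model: the gas-phase geometries are kept, and the energy in such a model is computed on them as they are; each barrier stands above the reactant at its lowest located minimum; barriers are told in electronic energy, at B3LYP-D3(BJ)/def2-SVP. For this step the calculation gives a barrier of 11.3 kcal/mol in the gas phase and of 11.8 kcal/mol in a conductor-like polarizable continuum model of toluene; the shift with the change of medium is +0.5 kcal/mol. Looking at all 166 counted steps of this class, the same change of medium shifts the barrier by +0.6 kcal/mol in the median, and by +0.4 kcal/mol to +0.8 kcal/mol in eight of ten; this step belongs to those counted and lies within that span. When a further step of the class is taken up, the estimate of the barrier in the conductor-like model of toluene is the value in the gas phase plus 0.6 kcal/mol, in most cases within 0.2 kcal/mol, the farthest that the span runs from its median; such a margin leaves the continuum model's own error aside. Worked through for this step, 11.3 kcal/mol plus 0.6 kcal/mol equals 11.9 kcal/mol, while the conductor-like model of toluene gives 11.8 kcal/mol; the two lie 0.1 kcal/mol apart, inside the margin; the barrier in the gas phase, left as it is, lies 0.5 kcal/mol from the value computed in the conductor-like model of toluene.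

How often such an estimate holds was counted on some computed cases of the class; for further cases it may hold less often.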